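The forecaster's first thought on seeing `C[S@@:6]([CH2:3][C:8](Cl)=[CH2:4])=[N:1]C(=O)c1cc(F)cc(F)c1>>C[S:6][N:1](C(=O)c1cc(F)cc(F)c1)[CH2:4][C:8](Cl)=[CH2:3]` was that nitrogen should gain by leaving the formally ylidic sulfur-nitrogen double bond on the left for the plain tertiary amide site on the right. As drawn, from left to right, this step is a [2,3] rearrangement of an allyl sulfilimine to an N-allyl sulfenamide.

What can the drawing settle by itself? S6 bears a methyl group, the allylic carbon C3 and the doubly bonded N1. N1 carries a benzoyl group whose ring holds two fluorines, and the chlorine sits on C8, the middle carbon of the allyl unit. C4-N1 forms and C3-S6 breaks. C8-C3 rises to a double bond, while C4-C8 and N1-S6 drop to single bonds. Everything beyond that has to be reasoned out or calculated.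

What would fix the height of the barrier? The forecaster reasoned that the benzoyl group and its fluorines would pull the nitrogen lone pair into the carbonyl. That delocalisation should make the nitrogen a weaker nucleophile and should raise the barrier. The same group was thought to stabilise the starting ylide, and that too should work against a very low barrier. The chlorine on C8 was thought to have only a small effect on the allylic system. The forecaster concluded that the step would need real thermal activation.

Where on the path should the transition state lie? The forecaster argued that a strongly exergonic step should not have a late transition state. It pictured both partial bonds well stretched at once, and it concluded that the transition state would be central. The forecaster assumed that bonds to sulfur would be long and soft. It reasoned that C3-S6 would therefore stretch further in proportion than C4-N1.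

Each of these claims needs its own number, and the energies need a stated footing. Unless something else is named, an energy here is a free energy (low modes after Grimme, 1 atm) at B3LYP-D3(BJ)/def2-SVP in the gas phase and a barrier is counted from the reactant at its lowest located minimum. The overall balance of the step is a reaction energy that comes to -21.3 kcal/mol in free energy (low modes after Grimme, 1 atm) between the reactant and the product, each at its lowest located minimum at B3LYP-D3(BJ)/def2-SVP in the gas phase. How high is the pass between the two ends? The path crosses a 14.9 kcal/mol barrier in free energy (low modes after Grimme, 1 atm) above the reactant at its lowest located minimum at B3LYP-D3(BJ)/def2-SVP in the gas phase. The blind forecast of 22.0 kcal/mol for the barrier in free energy (low modes after Grimme, 1 atm) above the reactant at its lowest located minimum at B3LYP-D3(BJ)/def2-SVP in the gas phase proved 7.1 kcal/mol too high.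

Now the geometry, one bond at a time. The breaking bond opens with a C3-S6 distance of 1.88 Å at the reactant end of the path and reaches a C3-S6 distance of 2.43 Å at the transition state. The forecast of 2.35 Å for C3-S6 proved 0.08 Å too short, which counts as a hit. The forming bond ends with a C4-N1 distance of 1.46 Å at the product end of the path, and the value to set beside it is a C4-N1 distance of 2.29 Å at the transition state. The forecast of 2.15 Å for C4-N1 proved 0.14 Å too short, which counts as a hit. The guess that C3-S6 would stretch further in proportion does not hold, however: set against its bonded length, C4-N1 is the more stretched of the two.

Distances alone leave a question open, and two further quantities have to answer it. The charges are IAO charges and the bond orders are of Wiberg's kind, in the IAO basis. The two bonds that form and break show a C4-N1 bond order of 0.28 at the transition state and a C3-S6 bond order of 0.40. Within the allyl unit the values are a C8-C3 bond order of 1.40 and a C4-C8 bond order of 1.50.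

What do the atoms themselves carry? Sulfur has a charge of 0.86 e on S6 at the reactant end of the path and then a charge of 0.58 e on S6 at the transition state. Nitrogen has a charge of -0.68 e on N1 at the reactant end of the path and then a charge of -0.55 e on N1 at the transition state. The allyl end that leaves sulfur has a charge of -0.36 e on C3 at the reactant end of the path and then a charge of -0.28 e on C3 at the transition state. The end that meets nitrogen has a charge of -0.28 e on C4 at the reactant end of the path and then a charge of -0.22 e on C4 at the transition state.

Does the path pause anywhere on its way? The path runs in one stage. Which bond moves first? Along the path C3-S6 changes before C4-N1, and at the transition state, C4-N1 is less advanced than C3-S6. How much of the change has happened at the top of the pass? C4-N1 has made 27% of its change in bond order at the transition state, and C3-S6 has made 53% of its change in bond order. The two forming and breaking bonds have made 40% of their change in bond order on average. The blind forecast that the transition state would be central holds: the transition state is central. Oxidised sulfur needs a larger basis than def2-SVP. On the same geometries the more reliable ωB97M-V/def2-TZVP puts this step's barrier 11.1 kcal/mol higher than B3LYP-D3(BJ)/def2-SVP does. For steps of this kind ωB97M-V/def2-TZVP puts the reaction energy about 7 kcal/mol higher than B3LYP-D3(BJ)/def2-SVP does, which would make it about -14 kcal/mol in free energy for this step.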